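`COC(=O)O[C@@H]1C[C@H:2]2[CH:6]=[CH:8][C@:1]1(C(=O)OC)[C:7](=O)[O:4]2`

Look at C1-C7 and C2-O4, the bonds that have to be broken, in this reaction: `COC(=O)O[C@@H]1C[C@H:2]2[CH:6]=[CH:8][C@:1]1(C(=O)OC)[C:7](=O)[O:4]2>>COC(=O)O[C@@H]1C[CH:2]=[CH:6][CH:8]=[C:1]1C(=O)OC.O=[C:7]=[O:4]`. The step drawn here, read from left to right, is a retro-Diels-Alder loss of carbon dioxide from the bicyclic adduct of a 2-pyrone and an alkene.

The reactant is a bicycle with two bridgehead carbons, C1 and C2, joined by three bridges of two atoms each. One bridge is the alkene of C6 and C8, with one hydrogen on each carbon; C6 is bonded to C2, and C8 is bonded to C1. The second bridge is the lactone unit: C7 is the carbonyl carbon, bonded to C1, and O4 is the ring oxygen, bonded to C2. The third bridge is saturated: a methylene group on C2, and on C1 a ring carbon that bears one hydrogen and, through oxygen, a methyl carbonate group. C1 carries a methyl ester group and no hydrogen, while C2 carries one hydrogen. The molecule has no formal charge.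

In this step C1-C7 breaks and C2-O4 breaks. These two cuts remove the whole lactone bridge, and no bond forms between atoms that were apart. In the same step O4-C7 rises to a double bond, which gives carbon dioxide, `O=[C:7]=[O:4]`, with two carbon-oxygen double bonds on C7. In the ring, C1-C8 rises to a double bond, C6-C2 rises to a double bond, and C8-C6 drops to a single bond.

What is new in the other product, `COC(=O)O[C@@H]1C[CH:2]=[CH:6][CH:8]=[C:1]1C(=O)OC`, is a cyclohexadiene ring: six carbons with two conjugated double bonds. C1 now bears the methyl ester group on a double bond, and C2 bears its one hydrogen on a double bond. Neither C1 nor C2 is a stereocentre any more, and the carbon with the methyl carbonate group remains one.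

Both barriers count from the reactant at its lowest located minimum, at B3LYP-D3(BJ)/def2-SVP, with geometries and harmonic frequencies of that level, as an ideal gas at 298.15 K and 1 atm; in this class one molecule passes through the saddle point. A Gibbs free energy of activation adds to the electronic barrier the changes in zero-point energy, thermal enthalpy and, times minus the temperature, entropy. A correction of -2.9 kcal/mol leads from 28.6 kcal/mol in electronic energy to 25.7 kcal/mol in free energy. The entropy term alone comes to -0.8 kcal/mol: a single molecule keeps its translation and nearly all its rotation on the way to the saddle point. Four in five of 59 counted reactions of the class show a correction from -3.6 kcal/mol to -2.7 kcal/mol, median -3.1 kcal/mol; here it lies inside that range. Taking 3.1 kcal/mol off the electronic barrier of each of these reactions gave the one in free energy to within 0.5 kcal/mol in at least four cases in five: the margin to keep. Here: 25.5 kcal/mol with the median correction, 25.7 kcal/mol by the calculation: 0.2 kcal/mol apart, inside the margin.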